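What sits on and next to the reacting atoms can be read from the reaction as drawn: `N#Cc1ccc([C@H]2C[C@@H:6]3[CH:8]=[CH:3][C@H:2]2[C:7](=O)[O:5]3)cc1>>O=[C:7]=[O:5].N#Cc1ccc([C@H]2C[CH:6]=[CH:8][CH:3]=[CH:2]2)cc1`. As drawn, from left to right, this step is a retro-Diels-Alder loss of carbon dioxide from the bicyclic adduct of a 2-pyrone and an alkene.

The reactant `N#Cc1ccc([C@H]2C[C@@H:6]3[CH:8]=[CH:3][C@H:2]2[C:7](=O)[O:5]3)cc1` has two bridgehead carbons, C2 and C6, and each carries one hydrogen. Three two-atom bridges join them. One is the alkene unit of C8 and C3, and each of these two carbons bears one hydrogen and nothing else beyond its ring bonds. Another is the lactone bridge, which runs from C6 through O5 to C7 and on to C2; C7 also carries a carbonyl oxygen that has no label. The remaining bridge holds two saturated carbons: a methylene group bonded to C6 and a methine carbon bonded to C2. That methine carbon bears the aryl group, a benzene ring with a cyano group in the para position to the point of attachment. C2 is thus bonded to C3, C7 and the aryl-bearing carbon, while C6 is bonded to C8, O5 and the methylene group. The two bridgeheads therefore differ in what stands next to them: the aryl-bearing carbon beside C2, the methylene group beside C6.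

Two bonds break in this step: C2-C7, a carbon-carbon bond, and C6-O5, a carbon-oxygen bond. They lie at the two ends of the lactone bridge, so that bridge leaves as a unit. C7, O5 and the carbonyl oxygen make up carbon dioxide `O=[C:7]=[O:5]`, and in that molecule O5-C7 rises to a double bond. What stays behind is the six-membered carbocycle, now the cyclohexadiene `N#Cc1ccc([C@@H]2[CH:2]=[CH:3][CH:8]=[CH:6]C2)cc1`. In it, C2-C3 rises to a double bond, C8-C6 rises to a double bond, and C3-C8 drops to a single bond that joins the two new alkene units. The aryl-bearing carbon and the methylene group remain the two saturated members of the ring, the former bonded to C2 and the latter to C6. As drawn, the bonds to the aryl group and the cyano group stay as they are. One molecule goes in and two come out.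

How far a bond has come means the share that it has made of its change in Wiberg bond order between the path's two ends; energies are electronic, at B3LYP-D3(BJ)/def2-SVP, in the gas phase, counted from the minimum at the reactant end of the path. 31.5 kcal/mol is the barrier, -8.8 kcal/mol the reaction energy. The saddle point in numbers: C2-C7 1.79 Å (bond order 0.60) and C6-O5 2.21 Å (bond order 0.26). The 246 steps of its class, computed alike, have a median of 54% for how far the two breaking bonds have come at the saddle point, and eight of ten lie between 53% and 55%; here it is 54% on the mean: this step lies at that median. Halved at the median of their reaction energies, -9.5 kcal/mol, these steps show a median of 54% at the saddle points of the more downhill half and of 54% in the other half: within a point of each other: in this class the two halves do not part; this step is of the less downhill half. Taken class by class, 167 classes computed alike: the classes' saddle points lie at a median of 26% in the third with the most downhill median reaction energies (-107.9 kcal/mol to -35.0 kcal/mol), 39% in the middle third, 51% in the third at the uphill end (-7.8 kcal/mol to +38.4 kcal/mol); this step's class, at -9.5 kcal/mol, belongs to the middle third; for related steps textbooks know this direction, the more downhill the earlier the saddle point, as the Hammond postulate. Of every 100 steps of this step's class 0 have the bond in C2-C7's place further along at the saddle point, 100 the one in C6-O5's place, and in 0 the two are level or no call can be made; in this step C6-O5 is the further along. Within one point of the median of this step's class: there lie eight of ten or more of its steps, and so much a next step of the class has to allow for. On the same geometries the more reliable ωB97M-V/def2-TZVP gives this step a barrier of 38.5 kcal/mol.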